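`N[CH:9]=O.[H]/[N:7]=[CH:1]/[CH:4]=[C:5]=C`

On formamide, C9 bears H9, an amino group and a carbonyl oxygen; in the other molecule, C1 stands between the imine nitrogen N7 and an allene whose carbons are C4, C5 and a terminal methylene carbon: `N[CH:9]=O.[H]/[N:7]=[CH:1]/[CH:4]=[C:5]=C>>C=[C:5]([C:9](N)=O)/[CH:4]=[CH:1]\[NH2:7]`.

Sorted by what happens to the bonds, this step stands with steps that start from two molecules, from a public data set, recomputed at one level, in which likewise a carbon-carbon bond forms, a hydrogen-nitrogen bond forms, a carbon-hydrogen bond breaks, a carbon-carbon single bond becomes a double bond, a carbon-carbon double bond becomes a single bond and a carbon-nitrogen double bond becomes a single bond. The class takes in which changing bonds share an atom and leaves out all else in a structure; in size the members go up to 9 non-hydrogen atoms.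

The second molecule is an imine with one hydrogen on N7. C1 and C4 each carry one hydrogen, and the C4-C1 single bond joins the N7-C1 double bond to the C5-C4 double bond. C5 is the middle carbon of the allene, with double bonds to C4 and to the methylene carbon, and it bears no hydrogen.

Between the two molecules, C9-C5 forms as the new carbon-carbon bond. The C9-H9 bond breaks and the N7-H9 bond forms in the same step. Within the chain, N7-C1 drops to a single bond, C4-C1 rises to a double bond, and C5-C4 drops to a single bond. At the saddle point the reacting atoms form a ring of six atoms: C9, H9, N7, C1, C4 and C5.

In the product `C=[C:5]([C:9](N)=O)/[CH:4]=[CH:1]\[NH2:7]`, C5 bears a primary amide group through C9, and N7, now an amino group with two hydrogens, sits on the C4-C1 double bond.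

The two barriers are taken from the separated molecules; one level serves throughout, B3LYP-D3(BJ)/def2-SVP, for geometries and harmonic frequencies too; free energies are for ideal gases at 1 atm each, 298.15 K; in this class two molecules meet at the saddle point. To reach a free energy of activation the electronic barrier is corrected for zero-point energy, for thermal enthalpy and, through minus the temperature times its change, for entropy. The electronic barrier of this step, 27.4 kcal/mol, becomes 38.4 kcal/mol in free energy: the correction amounts to +11.0 kcal/mol. By itself the entropy term is +13.1 kcal/mol: two molecules that moved freely are one unit at the saddle point, and that motion is now vibration. 48 of this class's steps give a median correction of +10.1 kcal/mol; their middle four fifths span +8.0 kcal/mol to +11.2 kcal/mol; the step told here lies inside that range. The rule to carry over: electronic barrier plus 10.1 kcal/mol gives the barrier in free energy, within 2.1 kcal/mol for at least four in five counted steps. For this step the sum is 37.5 kcal/mol, the computed barrier 38.4 kcal/mol: a gap of 0.9 kcal/mol, inside the margin. With the geometries unchanged, a better level, ωB97M-V/def2-TZVP, gives this step an electronic barrier of 35.9 kcal/mol.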